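`C[C:6](=[CH2:7])[CH-:1][N+:9]#[C:3]c1cccc([N+](=O)[O-])c1`

Which bonds have to be made and broken among C1, C3, C6, C7 and N9? Read them off the reaction as drawn: `C[C:6](=[CH2:7])[CH-:1][N+:9]#[C:3]c1cccc([N+](=O)[O-])c1>>C[C:6]1=[CH:1][N:9]=[C:3](c2cccc([N+](=O)[O-])c2)[CH2:7]1`. The step drawn here, read from left to right, is a 1,5-electrocyclisation of a C-vinyl nitrile ylide.

What do you have on the left? An open chain that carries formal charges. C1 bears one hydrogen and a negative formal charge, and it is bonded to N9, which bears a positive formal charge and a triple bond to C3. C3 carries an aryl ring with a nitro group meta to the point of attachment. On its other side C1 is bonded to C6, which bears a methyl group and a double bond to the methylene carbon C7, the far end of the chain.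

What do you have on the right? A five-membered ring with one nitrogen atom in it, with the aryl ring and the methyl group as its two substituents.

Which bond is new? C3-C7 forms, and it joins the two ends of the chain. Does any pair of bonded atoms come apart? You will find none: what is lost is multiple-bond order. C6-C7 drops to a single bond, and C1-C6 rises to a double bond. C3-N9, a triple bond on the left, stands as a double bond on the right.

And the reacting atoms in the product? C1 and N9 carry no formal charge there. C7 is a ring methylene between C3 and C6, and C3 holds the aryl ring, the double bond to N9 and the new bond to C7.

The geometries come from B3LYP-D3(BJ)/def2-SVP and stay the same at both levels; the comparison is of electronic energies in the gas phase; reaction energies are differences between the reactant and the product, each at its lowest located minimum. For this step the calculation gives a reaction energy of -49.5 kcal/mol at M06-2X/def2-TZVP and of -52.4 kcal/mol at ωB97M-V/def2-TZVP: a shift of -2.9 kcal/mol. Among the 99 steps counted for this class, the shift has its median at -3.9 kcal/mol; -4.2 kcal/mol to -3.2 kcal/mol holds eight of ten; among those counted, this step lies over that span. For a further step of this class, take 3.9 kcal/mol off the value at M06-2X/def2-TZVP, and the result estimates that step's reaction energy at ωB97M-V/def2-TZVP, allowing 0.7 kcal/mol, as far as that span reaches from the median; what the margin covers is the shift's spread among the counted steps, not the error of either level. For this step the rule yields -49.5 kcal/mol less 3.9 kcal/mol, that is -53.4 kcal/mol, where ωB97M-V/def2-TZVP gives -52.4 kcal/mol, a gap of 1.0 kcal/mol, outside the margin.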